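Bonds to make and break: in `FC(F)(F)O/[CH:9]=[CH:5]\[CH2:3][N:4]=[N+:6]=[N-:1]>>FC(F)(F)O[C@H:9]([N:1]=[N+:6]=[N-:4])[CH:5]=[CH2:3]`, N1-C9 forms and N4-C3 breaks. As drawn, from left to right, this step is a [3,3]-sigmatropic shift of an allylic azide (Winstein rearrangement).

The reactant is a chain of three carbons, C9, C5 and C3, with a double bond between C9 and C5 and with the oxygen on C9 and C3 on C5 drawn cis across it. C9 is the oxygen end of the chain: it carries one hydrogen and a trifluoromethoxy group, whose oxygen links it to a carbon bearing three fluorines. C5 carries one hydrogen. C3 is a methylene group, and it holds the azide through N4. The azide is a run of three nitrogens, N4, N6 and N1, with the positive charge drawn on N6 and the negative charge on N1, the free end.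

The product is built on the same three carbons. C5-C9 drops to a single bond and C3-C5 rises to a double bond, leaving C3 as a methylene end with no nitrogen on it. C9 has four different partners in the product: a hydrogen, the trifluoromethoxy oxygen, N1 and C5, and the drawing gives this centre a defined configuration. The azide hangs from C9 through N1, and N4, bonded to C3 in the reactant, is the free end with the negative charge.

The geometries come from B3LYP-D3(BJ)/def2-SVP and stay the same at both levels; electronic energies in the gas phase are used throughout; a reaction energy is the difference between the reactant and the product, each at its lowest located minimum. The reaction energy of this step is -0.4 kcal/mol at B3LYP-D3(BJ)/def2-SVP, -1.6 kcal/mol at ωB97M-V/def2-TZVP, a shift of -1.2 kcal/mol. Among the 108 steps counted for this class, the same change of level shifts the reaction energy by -1.6 kcal/mol in the median, by -2.5 kcal/mol to -0.5 kcal/mol in eight of ten; among those counted, this step lies inside that span. With a further step of this class in hand, take 1.6 kcal/mol off the value at B3LYP-D3(BJ)/def2-SVP, and the result estimates that step's reaction energy at ωB97M-V/def2-TZVP, allowing 1.1 kcal/mol (how far that span reaches from its median); what the margin covers is the shift's spread among the counted steps, not the error of either level. Worked on this step, -0.4 kcal/mol less 1.6 kcal/mol makes -2.0 kcal/mol; the calculation at ωB97M-V/def2-TZVP has -1.6 kcal/mol, a gap of 0.4 kcal/mol, inside the margin.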